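Student: What happens to this aryl radical with an allyl group beside it?

Tutor: How high is the barrier of the step drawn here, and how far apart are the reacting carbons at the saddle point? Look at the structures: `C1CCC(C(N(C[CH:8]=[CH2:4])c2c(N(CC)CC)nc(N(CC)CC)c[c:3]2)=O)CC1>>C1CC(CCC1)C(=O)N1c2c(nc(N(CC)CC)c[c:3]2[C@H:8]([CH2:4])C1)N(CC)CC`. As drawn, the step is an attack of an aryl radical on an allyl group that makes a five-membered ring.

Now read the drawing atom by atom. In the reactant, C3 is the pyridine carbon that carries the unpaired electron. One neighbour of C3 is a ring carbon bearing a hydrogen. The other is the ring carbon that holds the amide nitrogen, and that nitrogen bears the cyclohexanecarbonyl group and the allyl group. Two diethylamino groups sit on the pyridine ring as well. In the allyl group, C8 is the inner alkene carbon and C4 the terminal methylene carbon.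

Nothing on the drawing breaks. One bond forms, C8-C3. The double bond C4-C8 drops to a single bond. The product holds a new five-membered ring containing the amide nitrogen, fused to the pyridine ring. In the product, C4 carries the unpaired electron, outside the new ring.

What do the two bonds look like in each picture? The reactant has C4-C8 of length 1.32 Å at the path's start. The transition state shows C8-C3 of length 2.28 Å at the saddle and a C4-C8 distance of 1.35 Å in the transition structure. The product has C8-C3 measuring 1.52 Å at the product end and a C4-C8 distance of 1.48 Å at the path's product end.

And the energies? For these, the scale is gas-phase free energy (298 K and 1 atm, low modes after Grimme), from the starting minimum. Behind geometries and energies stands a neural network potential named OrbMol v2. The ring closure faces a barrier of 5.6 kcal/mol. The step comes out with a -28.1 kcal/mol reaction energy between the minima at either end. The path was followed from one starting conformer. The potential stands in for ωB97M-V with def2-TZVPD.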